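`C/[CH:6]=[CH:2]\[CH2:9][O:5]/[CH:4]=[CH:7]/c1cccc(C#N)c1`

As drawn, C6 carries a methyl group, C7 carries an aryl ring bearing a cyano group, and O5 joins C4 to C9. The reaction is `C/[CH:6]=[CH:2]\[CH2:9][O:5]/[CH:4]=[CH:7]/c1cccc(C#N)c1>>C[C@H:6]([CH:2]=[CH2:9])[C@H:7](c1cccc(C#N)c1)[CH:4]=[O:5]`. As drawn, from left to right, this step is a Claisen-type [3,3]-sigmatropic rearrangement of an allyl vinyl or allyl aryl ether, sulfide or amine. C7-C6 forms and O5-C9 breaks. C4-O5 rises to a double bond and C9-C2 rises to a double bond, while C7-C4 drops to a single bond and C2-C6 drops to a single bond. At the transition state the reacting atoms form a ring of six atoms in a boat shape.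

The forecaster expected the aryl ring to stabilise the reactant by conjugation and to delocalise partial charge at C7 in the transition state. It reasoned that the methyl group on C6 would penalise a chair and would be tolerated more easily in a boat. The boat should still suffer from eclipsing across the forming ring and from poorer orbital alignment. Its barrier was expected to lie above a typical chair value. The forecaster reasoned that trading a carbon-oxygen single bond and a carbon-carbon double bond for a carbonyl double bond and a carbon-carbon single bond would be strongly favourable. It thought that the lost conjugation of the aryl ring and the adjacent stereocentres would claw back part of that gain. The aldehyde product was expected to lie below the reactant.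

Energies are given in electronic energy at ωB97M-V/def2-TZVP//B3LYP-D3(BJ)/def2-SVP in the gas phase and a barrier is counted from the reactant at its lowest located minimum, unless something else is named. In the calculation, the climb to the saddle point comes out as a 36.2 kcal/mol barrier at ωB97M-V/def2-TZVP//B3LYP-D3(BJ)/def2-SVP in the gas phase, in electronic energy, above the reactant at its lowest located minimum. The blind forecast of 31.0 kcal/mol for the barrier in electronic energy above the reactant at its lowest located minimum at ωB97M-V/def2-TZVP//B3LYP-D3(BJ)/def2-SVP in the gas phase turned out 5.2 kcal/mol too low.

The next kind of energy brings in zero-point energy, with a 34.2 kcal/mol barrier at ωB97M-V/def2-TZVP//B3LYP-D3(BJ)/def2-SVP in the gas phase, in electronic energy with zero-point energy, above the reactant at its lowest located minimum. Enthalpy gives a 33.9 kcal/mol barrier at ωB97M-V/def2-TZVP//B3LYP-D3(BJ)/def2-SVP in the gas phase, in enthalpy, above the reactant at its lowest located minimum. The harmonic free energy gives a 36.0 kcal/mol barrier at ωB97M-V/def2-TZVP//B3LYP-D3(BJ)/def2-SVP in the gas phase, in free energy (harmonic, 1 atm), above the reactant at its lowest located minimum. Treating the low modes after Grimme gives a 35.2 kcal/mol barrier at ωB97M-V/def2-TZVP//B3LYP-D3(BJ)/def2-SVP in the gas phase, in free energy (low modes after Grimme, 1 atm), above the reactant at its lowest located minimum. A standard state fixes the pressure of a gas or the concentration of a dissolved species to which a free energy refers. On the molar standard state, the harmonic treatment gives a 36.0 kcal/mol barrier at ωB97M-V/def2-TZVP//B3LYP-D3(BJ)/def2-SVP in the gas phase, in free energy (harmonic, 1 M), above the reactant at its lowest located minimum, and the low-mode treatment gives a 35.2 kcal/mol barrier at ωB97M-V/def2-TZVP//B3LYP-D3(BJ)/def2-SVP in the gas phase, in free energy (low modes after Grimme, 1 M), above the reactant at its lowest located minimum.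

The minimum at the reactant end of the path is a starting point of its own, and the count from it gives a 36.2 kcal/mol barrier at ωB97M-V/def2-TZVP//B3LYP-D3(BJ)/def2-SVP in the gas phase, in electronic energy, above the minimum at the reactant end of the path.

The path shows a -8.7 kcal/mol reaction energy at B3LYP-D3(BJ)/def2-SVP in the gas phase, in electronic energy, between the minima at the two ends of the path. The step ends with a -12.8 kcal/mol reaction energy at ωB97M-V/def2-TZVP//B3LYP-D3(BJ)/def2-SVP in the gas phase, in electronic energy, between the minima at the two ends of the path. The calculation also gives a -13.3 kcal/mol reaction energy at ωB97M-V/def2-TZVP//B3LYP-D3(BJ)/def2-SVP in the gas phase, in electronic energy, between the reactant and the product, each at its lowest located minimum. The blind forecast of -14.0 kcal/mol for the reaction energy in electronic energy between the reactant and the product, each at its lowest located minimum at ωB97M-V/def2-TZVP//B3LYP-D3(BJ)/def2-SVP in the gas phase turned out 0.7 kcal/mol too low, which counts as a hit.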